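The step is drawn as `C1COC(/[CH:1]=[CH:6]\[CH2:4][SiH3:2])O1>>C1COC([C@@H:1]([SiH3:2])[CH:6]=[CH2:4])O1`. On the left, the silyl group Si2 sits on the methylene carbon C4, and C4 is bonded to C6. C6 is joined by the double bond to C1, and C1 carries a five-membered ring with two oxygen atoms. On the right, Si2 sits on C1, beside that same ring, and C6 and C4 form a vinyl group.

As drawn, from left to right, this step is a 1,3-silyl shift of an allylsilane.

Which bonds have to change? Si2-C1 forms and Si2-C4 breaks. C4-C6 rises to a double bond and C6-C1 drops to a single bond. One silicon has to pass from one end of this three-carbon chain to the other, and the structures leave open how it gets there. How close does it stay to each end at the top of the path?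

The saddle point, with a single imaginary frequency of 524i cm-1, has lengths of 2.39 Å for Si2-C1 and 2.37 Å for Si2-C4 at the transition state. The path opens with Si2-C4 measuring 1.90 Å at the reactant end of the path and closes with Si2-C1 measuring 1.92 Å at the product end of the path.

Lengths alone leave the bonding open, and here by bond order is meant the Wiberg bond order in the IAO basis, by charge the IAO charge, at B3LYP-D3(BJ)/def2-SVP. How far has each bond travelled? Si2-C1 stands at 24% of its change in bond order at the transition state, and Si2-C4 stands at 75% of its change in bond order. Which of the two moves before the other? Along the path Si2-C4 changes before Si2-C1. The path has a single stage, and the transition state is central.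

What has become of the carbon chain at this point? Its two links show a bond order of 1.35 for C4-C6 at the transition state and a bond order of 1.28 for C6-C1.

Does charge move as the silicon crosses? The calculation has 0.65 e on Si2 at the reactant end of the path and 0.78 e on Si2 at the transition state. The receiving carbon shows -0.18 e on C1 at the reactant end of the path and -0.36 e on C1 at the transition state.

How high is the climb? The level is ωB97M-V/def2-TZVP//B3LYP-D3(BJ)/def2-SVP in the gas phase and the energies are given in free energy (low modes after Grimme, 1 atm), unless something else is named; a barrier is counted from the reactant at its lowest located minimum. For this shift the calculation arrives at a 48.2 kcal/mol barrier in free energy (low modes after Grimme, 1 atm) above the reactant at its lowest located minimum at ωB97M-V/def2-TZVP//B3LYP-D3(BJ)/def2-SVP in the gas phase.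

And where does the step end? The two sides are separated by a reaction energy of -1.0 kcal/mol in free energy (low modes after Grimme, 1 atm) between the separate, relaxed molecules of the two sides at ωB97M-V/def2-TZVP//B3LYP-D3(BJ)/def2-SVP in the gas phase.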